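I start with the drawing: `C/[N:8]=[N+:4](\C)[N-:7]C1CC1.C1[CH:6]=[CH:3]1>>C[N:8]1[N:4](C)[N:7](C2CC2)[C@H:3]2C[C@@H:6]12`. I read the groups first. N8 carries a methyl group. N4, the middle nitrogen, carries a methyl group too. N7 carries a cyclopropyl group. C6 and C3 are the two alkene carbons, each with one hydrogen, and a methylene group bridges them in a three-membered ring.

The step drawn here, read from left to right, is a 1,3-dipolar cycloaddition of an azimine to an alkene. Partner A is `C/[N:8]=[N+:4](\C)[N-:7]C1CC1`, which bears N4, N7 and N8, and partner B is `[CH:3]1=[CH:6]C1`, which bears C3 and C6.

Now the bonds. Two bonds form: N8-C6 and N7-C3. The double bond C6-C3 drops to a single bond. The double bond N8-N4 drops to a single bond as well. The drawn product has a five-membered ring fused to the three-membered one.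

Next I take the forecast made from the structures alone. The forecaster reasoned that the frontier orbitals of partner B would lie high in energy, so the electronic barrier should be low. The free-energy barrier should then come mainly from the cost of bringing two molecules together. The forecaster reasoned that any imbalance would have to come from partner A. The forecaster argued that the formal negative charge on N7 would make it the more nucleophilic end. The forecaster expected N7-C3 to be further along than N8-C6 at the transition state. It also expected the N7-C3 distance to be shorter than the N8-C6 distance by a moderate gap.

Now the saddle point. The reacting atoms form a ring of five atoms there, in the endo shape: the methylene group bonded to C6 and C3 points to the side of N4. The optimised structure has 2.12 Å for N8-C6 and 2.27 Å for N7-C3 at the transition state. The guess that N7-C3 would be the shorter of the two did not hold. Take N8-C6: the forecast of 2.35 Å for N8-C6 was 0.23 Å too long. The forecast of 2.15 Å for N7-C3 was 0.12 Å too short, which counts as a hit.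

I need a second measure for the bonds. The charges are IAO charges and the bond orders are of Wiberg's kind, in the IAO basis, at B3LYP-D3(BJ)/def2-SVP. N8-C6 has made 35% of its change in bond order at the transition state, and N7-C3 has made 29% of its change in bond order. The blind forecast that N7-C3 would be further along than N8-C6 at the transition state has the numbers leaning against it: they put N8-C6 ahead, though not by enough on every measure for a firm call. The bonds already drawn in the two partners stand at an N8-N4 bond order of 1.29 at the transition state, an N4-N7 bond order of 1.32 and a C6-C3 bond order of 1.53. On average the two forming bonds stand at 32% of their change in bond order. The saddle point is early. The path runs in one stage, with a synchronicity of 0.92 at the transition state.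

I can turn to the climb now. The level is ωB97M-V/def2-TZVP//B3LYP-D3(BJ)/def2-SVP in the gas phase and the energies are given in free energy (harmonic, 1 atm), unless something else is named; a barrier is counted from the separated molecules. For this step the calculation gives a barrier in free energy (harmonic, 1 atm) above the separated molecules at ωB97M-V/def2-TZVP//B3LYP-D3(BJ)/def2-SVP in the gas phase that comes to 23.6 kcal/mol. The blind forecast of 14.0 kcal/mol for the barrier in free energy (harmonic, 1 atm) above the separated molecules at ωB97M-V/def2-TZVP//B3LYP-D3(BJ)/def2-SVP in the gas phase was 9.6 kcal/mol too low.

What does it cost to bend each partner into shape? The electronic distortion energy of partner B at B3LYP-D3(BJ)/def2-SVP in the gas phase, 7.7 kcal/mol, is smaller than that of partner A, 11.2 kcal/mol. Against that cost stands an electronic interaction energy of -13.2 kcal/mol between the two distorted partners at the transition state at B3LYP-D3(BJ)/def2-SVP in the gas phase.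

One question remains: where does the step end? It ends with a reaction energy of -40.9 kcal/mol in free energy (harmonic, 1 atm) between the separate, relaxed molecules of the two sides at ωB97M-V/def2-TZVP//B3LYP-D3(BJ)/def2-SVP in the gas phase.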